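Which bonds change in the step `[CH2:4]=[N+:6]=[N-:1].CC[C:7](C)=[S:5]>>CC[C@@:7]1(C)[N:1]=[N:6][CH2:4][S:5]1`, and how does its barrier depend on the way it is computed?

In the diazo compound `[CH2:4]=[N+:6]=[N-:1]`, C4 is a methylene end: it carries two hydrogens and is doubly bonded to N6. N6 bears the formal positive charge and is also doubly bonded to the terminal nitrogen N1, which bears the formal negative charge. In the thiocarbonyl compound `CC[C:7](C)=[S:5]`, C7 carries a methyl group and an ethyl group and is doubly bonded to S5, a terminal atom. The step drawn here, read from left to right, is a 1,3-dipolar cycloaddition of a diazo compound to a thiocarbonyl group.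

The two ends of the diazo compound are C4 and N1, and the two atoms of the thiocarbonyl group are S5 and C7. Two bonds form: C4-S5 joins the methylene carbon to sulfur, and N1-C7 joins the terminal nitrogen to the thiocarbonyl carbon. C4-N6 drops to a single bond. S5-C7 drops to a single bond. N6-N1 is drawn as a double bond on both sides of the arrow. The formal charges on N6 and N1 are absent from the drawn product. The new ring of `CC[C@@:7]1(C)[N:1]=[N:6][CH2:4][S:5]1` has five atoms. In it, C7 bears the methyl group, the ethyl group, N1 and S5, and it is drawn as a stereocentre of one configuration. C4 bears S5, N6 and its two hydrogens.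

Counted from the separated molecules: electronic energies, gas phase, geometries from B3LYP-D3(BJ)/def2-SVP throughout. This step's barrier is 9.5 kcal/mol at B3LYP/def2-SVP and 2.7 kcal/mol at B3LYP-D3(BJ)/def2-SVP: it moves by -6.8 kcal/mol. For that change the class's median is -8.3 kcal/mol over 34 steps computed alike; eight of ten lie between -9.2 kcal/mol and -6.5 kcal/mol; this step lies inside that span. For a next step of this class computed alike: add the class's median to the barrier at B3LYP/def2-SVP and allow for 1.8 kcal/mol: in eight of ten or more of these steps the sum lay that near the barrier at B3LYP-D3(BJ)/def2-SVP. For this step too the sum came within the allowance: 1.2 kcal/mol, 1.5 kcal/mol from its barrier at B3LYP-D3(BJ)/def2-SVP; taken as it is, the barrier at B3LYP/def2-SVP misses that at B3LYP-D3(BJ)/def2-SVP by 6.8 kcal/mol; this step is one of the 34 steps counted.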